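Let us take this one slowly, and start with what you can read straight off the drawings. The two reactants are `CC(=O)[C:6]#[N+:4][O-:3]` and `CO[C:7](C)=[CH2:9]`. In the nitrile oxide, C6 carries an acetyl group on one side and is triply bonded to N4 on the other. N4 bears the formal positive charge and O3, at the end of the chain, the formal negative one. In the alkene, C7 carries a methoxy group and a methyl group, while C9 is a plain methylene end.

Now look at the product, `CO[C@@:7]1(C)[C:6](C(C)=O)=[N:4][O:3][CH2:9]1`. What has been joined to what? C6-C7 forms, and O3-C9 forms, so a ring closes. The reacting atoms C6, N4, O3, C9 and C7 make up that ring, five atoms in all. C6-N4 drops to a double bond, and C7-C9 drops to a single bond. Notice also which way round the partners meet. The carbon with the methoxy and methyl groups, C7, ends up next to the carbon with the acetyl group, C6, and the methylene end goes to oxygen.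

That leaves you with questions that the drawings cannot settle. How high is the barrier? Where on the path does the transition state lie? How long are the two new bonds at a given point, and how much bonding do they hold there?

Two conventions are needed for the answers. One concerns the bonding: by bond order is meant the Wiberg bond order in the IAO basis. The other concerns the energies: the level is B3LYP-D3(BJ)/def2-SVP in the gas phase and the energies are given in electronic energy, unless something else is named; a barrier is counted from the complex of the two partners.

Now walk along the path from the reactant end, and keep your eye on the two gaps in the ring, one between the carbons and one between oxygen and the methylene carbon. 25% into the stretch of the path in which the bonds change, the electronic energy at B3LYP-D3(BJ)/def2-SVP in the gas phase stands at 20.0 kcal/mol above the complex of the two partners; C6-C7 is 2.28 Å long (bond order 0.22), O3-C9 is 2.39 Å long (0.17).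

Where is the top of the climb? In the calculation, the transition state comes at 34% of the stretch of the path in which the bonds change. How is that position to be judged? Here judged by how far the bond changes have come, the transition state is early. How high is the top? At the saddle point you find a barrier in electronic energy above the complex of the two partners at B3LYP-D3(BJ)/def2-SVP in the gas phase that comes to 20.7 kcal/mol. A single-point energy on the same geometry gives a barrier in electronic energy above the complex of the two partners at ωB97M-V/def2-TZVP//B3LYP-D3(BJ)/def2-SVP in the gas phase that comes to 24.3 kcal/mol.

Does the path pause anywhere between the two ends? According to the computed profile, the path has a single stage.

What about the pace of each new bond? For the carbon-carbon bond, C6-C7 reaches half of its change at 46% of the stretch of the path in which the bonds change. For the bond to oxygen, O3-C9 reaches half of its change at 54% of that stretch.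

Finally, go to the product end and look at the same two contacts again, now as members of the closed ring. 97% into the stretch of the path in which the bonds change, the electronic energy at B3LYP-D3(BJ)/def2-SVP in the gas phase stands at 19.9 kcal/mol below the complex of the two partners; C6-C7 is 1.60 Å long (bond order 0.91), O3-C9 is 1.64 Å long (0.84).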